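Two carbon-carbon bonds have to be made between `C[Si](C)(C)/[CH:8]=[CH:2]/[CH:1]=[CH2:6]` and `O=[N+]([O-])[CH:5]=[CH2:4]`, and there are two ways to pair the ends. In the ortho pairing C6-C4 forms and C8-C5 forms; the carbon that bears the trimethylsilyl group, C8, is then joined to the carbon that bears the nitro group, C5. In the meta pairing C6-C5 forms and C8-C4 forms, and the two substituted carbons end up separated by the methylene carbon C4. The remaining changes are common to both pairings. C6-C1 drops to a single bond, C2-C8 drops to a single bond, C1-C2 rises to a double bond, and the link between C4 and C5 drops to a single bond. Either way the product is a cyclohexene with two stereocentres, C8 and C5. Each pairing can be reached through an exo or an endo arrangement, which gives four paths: exo ortho to `C[Si](C)(C)[C@@H]1C=CCC[C@H]1[N+](=O)[O-]`, exo meta to `C[Si](C)(C)[C@@H]1C=CC[C@@H]([N+](=O)[O-])C1`, endo meta to `C[Si](C)(C)[C@@H]1C=CC[C@H]([N+](=O)[O-])C1` and endo ortho to `C[Si](C)(C)[C@H]1C=CCC[C@H]1[N+](=O)[O-]`. In every one of them the reacting atoms form a ring of six atoms at the transition state. Three questions are open. How far have the new bonds come at each saddle point? Do the two of them advance evenly? How high is each barrier from the common starting point?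

The bond orders are taken up before the energies, and the charges are IAO charges and the bond orders are of Wiberg's kind, in the IAO basis, at B3LYP-D3(BJ)/def2-SVP. On the position of the saddle point, the transition state is early in all four paths. For the exo ortho path, the two forming bonds have made 33% of their change in bond order on average at the transition state of the exo ortho path, and C6-C4 is further along than C8-C5 at the transition state of the exo ortho path. For the exo meta path, the two forming bonds have made 34% of their change in bond order on average at the transition state of the exo meta path. For the endo meta path, the two forming bonds have made 33% of their change in bond order on average at the transition state of the endo meta path. For the endo ortho path, the two forming bonds have made 33% of their change in bond order on average at the transition state of the endo ortho path, and at the transition state of the endo ortho path, C6-C4 is further along than C8-C5. How evenly the two bonds advance is condensed into one index for each path: in rising order of the synchronicity at the transition state: the endo ortho path, 0.64, and the exo ortho path, 0.66, about the same; the exo meta path, 0.81, and the endo meta path, 0.82, about the same. The charges on the four bond-forming carbons can be set side by side as well. The exo ortho saddle point carries -0.37 e on C8 at the transition state of the exo ortho path and -0.12 e on C5. Its endo meta counterpart carries -0.39 e on C8 at the transition state of the endo meta path and -0.11 e on C5.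

Now the energies; the level is ωB97M-V/def2-TZVP//B3LYP-D3(BJ)/def2-SVP in the gas phase and the energies are given in electronic energy, unless something else is named; a barrier is counted from the separated molecules. The exo ortho path has a 14.1 kcal/mol barrier in electronic energy above the separated molecules at ωB97M-V/def2-TZVP//B3LYP-D3(BJ)/def2-SVP in the gas phase on the exo ortho path. The exo meta path comes to a 15.5 kcal/mol barrier in electronic energy above the separated molecules at ωB97M-V/def2-TZVP//B3LYP-D3(BJ)/def2-SVP in the gas phase on the exo meta path. The endo meta path shows a 14.8 kcal/mol barrier in electronic energy above the separated molecules at ωB97M-V/def2-TZVP//B3LYP-D3(BJ)/def2-SVP in the gas phase on the endo meta path. Within the meta pairing, the barrier in electronic energy above the separated molecules at ωB97M-V/def2-TZVP//B3LYP-D3(BJ)/def2-SVP in the gas phase on the endo meta path, 14.8 kcal/mol, and that on the exo meta path, 15.5 kcal/mol, are about the same. The endo ortho path has a 12.8 kcal/mol barrier in electronic energy above the separated molecules at ωB97M-V/def2-TZVP//B3LYP-D3(BJ)/def2-SVP in the gas phase on the endo ortho path. Over the four paths, the lowest barrier in electronic energy above the separated molecules at ωB97M-V/def2-TZVP//B3LYP-D3(BJ)/def2-SVP in the gas phase in the series is 12.8 kcal/mol, on the endo ortho path. The spread is a range of 2.7 kcal/mol between the lowest and the highest value of the barrier in electronic energy above the separated molecules at ωB97M-V/def2-TZVP//B3LYP-D3(BJ)/def2-SVP in the gas phase in the series. All four products lie on the same energy scale: the calculation gives a reaction energy of -49.9 kcal/mol in electronic energy between the separate, relaxed molecules of the two sides at ωB97M-V/def2-TZVP//B3LYP-D3(BJ)/def2-SVP in the gas phase on the exo ortho path. The endo ortho product corresponds to a reaction energy of -50.2 kcal/mol in electronic energy between the separate, relaxed molecules of the two sides at ωB97M-V/def2-TZVP//B3LYP-D3(BJ)/def2-SVP in the gas phase on the endo ortho path. Across the pairings within the endo arrangement, from the endo meta path to the endo ortho path the barrier in electronic energy above the separated molecules at ωB97M-V/def2-TZVP//B3LYP-D3(BJ)/def2-SVP in the gas phase goes down by 2.0 kcal/mol, from 14.8 kcal/mol to 12.8 kcal/mol. As for the verdict, the endo ortho path is favoured over the exo ortho path, of the paths computed. The gap between these two is stated directly: from the endo ortho path to the exo ortho path the barrier in electronic energy above the separated molecules at ωB97M-V/def2-TZVP//B3LYP-D3(BJ)/def2-SVP in the gas phase goes up by 1.3 kcal/mol, from 12.8 kcal/mol to 14.1 kcal/mol.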